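Start with the groups on the reacting atoms, as drawn in `N[C:9]1([OH:7])N[CH:2]1O.C[CH:4]=[CH2:8]>>C[CH:4]([CH3:8])[CH:2](O)N[C:9](N)=[O:7]`: C9 bears an amino group and the hydroxyl group O7-H7, C2 bears a second hydroxyl group and one hydrogen, C4 bears a methyl group and one hydrogen, and C8 is a methylene end. Sorted by what happens to the bonds, this step stands with steps that start from two molecules, from a public data set, recomputed at one level, in which likewise a carbon-carbon bond forms, a carbon-hydrogen bond forms, a carbon-carbon bond breaks, a hydrogen-oxygen bond breaks, a carbon-oxygen single bond becomes a double bond and a carbon-carbon double bond becomes a single bond. The sorting looks at the changing bonds and at which of them share an atom, at nothing beyond in the molecules; the members hold up to 10 non-hydrogen atoms.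

What are you looking at in the two molecules? `N[C:9]1([OH:7])N[CH:2]1O` is a three-membered ring made of C2, C9 and one nitrogen, and `[CH2:8]=[CH:4]C` is propene, with C4=C8 as its double bond. Which bonds change? On the ring partner, O7-H7 breaks and C2-C9 breaks, and that second break opens the three-membered ring. Between the two molecules, C8-H7 forms and C2-C4 forms. C9-O7 rises to a double bond, and C4-C8 drops to a single bond. At the saddle point the reacting atoms form a ring of six atoms: C2, C4, C8, H7, O7 and C9. And what is new in the product `C[CH:4]([CH3:8])[CH:2](O)N[C:9](N)=[O:7]`? It is an open chain: C9 is now the carbonyl carbon of a urea unit, C2 bears C4 beside its hydroxyl group and the nitrogen, and C4 bears two methyl groups, one of them C8 with the former H7 on it.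

The two barriers are taken from the separated molecules; one level serves throughout, B3LYP-D3(BJ)/def2-SVP, for geometries and harmonic frequencies too; free energies are for ideal gases at 1 atm each, 298.15 K; in this class two molecules meet at the saddle point. A free energy of activation holds more than the electronic barrier: the changes in zero-point energy and thermal enthalpy, and the entropy change times minus the temperature. This step's barrier is 29.6 kcal/mol in electronic energy and 41.0 kcal/mol in free energy: a correction of +11.4 kcal/mol. +13.5 kcal/mol is the entropy term by itself: where two molecules moved and turned freely, one unit does so at the saddle point, and the rest has become vibration. Over 67 counted steps of the class: a median correction of +9.3 kcal/mol, +7.6 kcal/mol to +10.8 kcal/mol for four in five; this step's correction lies over that range. With only the electronic barrier of a further step in hand: add 9.3 kcal/mol, keep 1.7 kcal/mol as margin; at least four of five counted steps lay inside. Tried on this step: 29.6 kcal/mol and 9.3 kcal/mol add up to 38.9 kcal/mol; the calculation gives 41.0 kcal/mol: 2.1 kcal/mol off, outside the margin. On the same geometries the more reliable ωB97M-V/def2-TZVP gives this step an electronic barrier of 40.5 kcal/mol.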